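Exam question: for the step `CS(=O)(=O)[N:7]=[N+:4]=[N-:5].COC(=O)OC[C:8]#[CH:3]>>COC(=O)OC[c:8]1[n:5][n:4][n:7](S(C)(=O)=O)[cH:3]1`, how high is the barrier at each of four levels of theory when all four use one set of optimised structures?

The bonds change in a ring of five atoms at the saddle point: N7, N4 and N5 of the azide chain, and C3 and C8 of the alkyne. The step drawn here, read from left to right, is a 1,3-dipolar cycloaddition of an azide to an alkyne. On the left of the arrow, `CS(=O)(=O)[N:7]=[N+:4]=[N-:5]` carries the methanesulfonyl group on N7, N4 stands in the middle of the chain, and N5 is its open end. In `[CH:3]#[C:8]COC(=O)OC`, the terminal carbon C3 bears a hydrogen, and C8 bears the methylene group that links the alkyne to the carbonate. Two bonds form: N7-C3 and N5-C8. C3-C8, drawn as a triple bond on the left, stands in the new ring on the right, as do N7-N4 and N4-N5. The methanesulfonyl group stays on N7, the hydrogen on C3 and the methylene group on C8.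

The saddle point and the minima on both sides were optimised at B3LYP-D3(BJ)/def2-SVP, and every other level here is a single point on those structures. What does a change of basis set, to B3LYP-D3(BJ)/6-31G(d), do to the barrier? What does a change to PBE0-D3(BJ)/def2-SVP do, and what a change to ωB97X-D/def2-SVP? And how high is the barrier at each of them?

For all that comes next, the level is B3LYP-D3(BJ)/def2-SVP in the gas phase, the energies are given in electronic energy and a barrier is counted from the separated molecules, unless something else is named. Take the change of basis set to begin with: set against B3LYP-D3(BJ)/def2-SVP, B3LYP-D3(BJ)/6-31G(d)//B3LYP-D3(BJ)/def2-SVP lowers the barrier, counted from the separated molecules, by 1.2 kcal/mol; both barriers are in electronic energy in the gas phase. A change of functional comes next: set against B3LYP-D3(BJ)/def2-SVP, PBE0-D3(BJ)/def2-SVP//B3LYP-D3(BJ)/def2-SVP moves the barrier, counted from the separated molecules, by 0.3 kcal/mol: the two values count as about the same; both barriers are in electronic energy in the gas phase. One further change of functional closes the series: set against B3LYP-D3(BJ)/def2-SVP, ωB97X-D/def2-SVP//B3LYP-D3(BJ)/def2-SVP raises the barrier, counted from the separated molecules, by 5.0 kcal/mol; both barriers are in electronic energy in the gas phase.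

How high, then, does the saddle point stand above the separated molecules in each case? One set of structures, the saddle point and the minima on both sides as optimised at B3LYP-D3(BJ)/def2-SVP, gives a barrier in electronic energy above the separated molecules in the gas phase of 12.1 kcal/mol at B3LYP-D3(BJ)/def2-SVP, 10.9 kcal/mol at B3LYP-D3(BJ)/6-31G(d), 12.4 kcal/mol at PBE0-D3(BJ)/def2-SVP and 17.1 kcal/mol at ωB97X-D/def2-SVP.

The other end of the path is the product, and the question there is what energy separates the molecules on the two sides of the arrow. The step carries a reaction energy that comes to -71.8 kcal/mol in electronic energy between the separate, relaxed molecules of the two sides at B3LYP-D3(BJ)/def2-SVP in the gas phase. The single point with the other basis set yields a reaction energy that comes to -72.5 kcal/mol in electronic energy between the separate, relaxed molecules of the two sides at B3LYP-D3(BJ)/6-31G(d)//B3LYP-D3(BJ)/def2-SVP in the gas phase. From the next single point comes a reaction energy that comes to -80.8 kcal/mol in electronic energy between the separate, relaxed molecules of the two sides at PBE0-D3(BJ)/def2-SVP//B3LYP-D3(BJ)/def2-SVP in the gas phase. The last one brings a reaction energy that comes to -78.0 kcal/mol in electronic energy between the separate, relaxed molecules of the two sides at ωB97X-D/def2-SVP//B3LYP-D3(BJ)/def2-SVP in the gas phase. Outside that comparison, ωB97M-V/def2-TZVP, which benchmarks usually find more accurate, gives this step a barrier of 18.8 kcal/mol and a reaction energy of -69.7 kcal/mol on the same geometries.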